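The forecaster saw the two reactants, `C[C:6](C)=[CH:1]N` and `N[CH:7]=[O:2]`, the product `C[C:6]1(C)[CH:7](N)[O:2][CH:1]1N`, and the list of bonds that change; it saw no geometry of the saddle point and no energy. From the drawn structures anyone can read the following. C6 carries two methyl groups and is double-bonded to C1, which carries an amino group. C7 carries an amino group and is double-bonded to O2. In the product C6-C7 and C1-O2 are new bonds, while C6-C1 drops to a single bond, as does C7-O2. The product is an oxetane, a ring of four atoms as drawn.

The forecaster reasoned that the amino group on C1 pushes electron density onto C6, and that C6 would therefore act as the nucleophilic centre toward C7. It expected O2 to take up negative charge and to close onto a C1 that would have become iminium-like. The carbon-carbon bond should on this reasoning be largely made at the transition state, and the carbon-oxygen contact was expected to remain the longer of the two. For the barrier, the forecaster argued that the amide would be a poor electrophile that gives up its internal stabilisation on attack. It thought that a separation of charge would find nothing in the gas phase to stabilise it except the attraction between the charges themselves. It reasoned that referring the barrier to separated reactants should bring its estimate down a little. The forecaster judged that the product would give up the conjugation of both reactants against one extra sigma bond (a miscount, as the product gains two), and that the transition state should therefore stand near the product side.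

The saddle point and the energies are the RGD1 data set's: electronic energies at B3LYP-D3/TZVP in the gas phase, each side as the set optimised it, each molecule on its own. The set assigned the saddle point to this reaction with a trained classifier and reports no path followed from it at a DFT level. Bond orders (Wiberg, IAO basis) and IAO charges are ours, at B3LYP-D3(BJ)/def2-SVP on the set's geometries.

The optimised saddle point, in which the reacting atoms form a ring of four atoms, has a C6-C7 distance of 1.71 Å at the transition state. On that carbon-carbon contact, the forecast of 1.65 Å for C6-C7 is 0.06 Å shorter than the calculated value and counts as a hit. The other closing contact appears as a C1-O2 distance of 2.33 Å. The forecast of 2.20 Å for C1-O2 is 0.13 Å shorter than the calculated value and counts as a hit.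

The bond orders describe the same picture in another measure: the bond order of C6-C7 at the transition state, 0.69, is larger than that of C1-O2, 0.21. Of the two bonds drawn double in the reactants, the calculation finds C6-C1 with a bond order of 1.09 at the transition state and C7-O2 with a bond order of 1.22. Expressed as shares of the whole change, C6-C7 has made 73% of its change in bond order, and C1-O2 has made 22% of its change in bond order. Across both, the two forming bonds have made 48% of their change in bond order on average. As to where the saddle point stands between the two sides, the blind forecast that the transition state would be late does not hold: the saddle point is central.

The energies come next. For the step as written the data set has a reaction energy that comes to 8.6 kcal/mol. The back reaction faces a reverse barrier of 33.3 kcal/mol above the product. In the forward direction the two reactants meet a barrier above the separate reactants that comes to 42.0 kcal/mol. Regarding this height, the blind forecast of 37.0 kcal/mol for the barrier lies 5.0 kcal/mol under the calculated value.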